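A: In `CC(C)[C:9]1=[CH:4][S:6][C@H:1]1C>>CC(C)/[C:9]([CH:4]=[S:6])=[CH:1]\C`, S6-C1 breaks. No pair of atoms that stood apart gets joined.

B: And the bonds that stay in place?

A: C9-C1 rises to a double bond, and so does S6-C4. C4-C9 drops to a single bond. The reactant is a four-membered ring holding one sulfur atom, and the product is an open chain. C9 carries the isopropyl group on both sides of the arrow, and C1 carries the methyl group.

B: So what do we call the step?

A: As drawn, from left to right, this step is a four-electron ring opening of a 2H-thiete.

B: Then the open questions. How high is the saddle point above the ring? How far does that figure move when the level of theory changes on the same structures? What does a surrounding solvent do to it? And where does the open chain end up against the ring?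

A: Take the height now. What follows is electronic energy at ωB97M-V/def2-TZVP on geometries from B3LYP-D3(BJ)/def2-SVP in the gas phase, with each barrier counted from the reactant at its lowest located minimum, wherever nothing else is named. In the calculation, opening this ring takes a barrier of 28.3 kcal/mol above the reactant at its lowest located minimum, in electronic energy at ωB97M-V/def2-TZVP//B3LYP-D3(BJ)/def2-SVP in the gas phase.

B: That is one number for one saddle point. What do the other levels give on those same structures?

A: Keeping the structures of the saddle point and of the minima on both sides as B3LYP-D3(BJ)/def2-SVP gave them, the barrier in electronic energy above the reactant at its lowest located minimum in the gas phase is 22.6 kcal/mol at B3LYP-D3(BJ)/def2-SVP, 27.4 kcal/mol at M06-2X/6-311+G(d,p), 27.8 kcal/mol at M06-2X/6-31G(d), 27.5 kcal/mol at ωB97X-D/6-311+G(d,p) and 28.3 kcal/mol at ωB97M-V/def2-TZVP.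

B: Take them one at a time against the level that made the geometry. What does the first replacement do?

A: In electronic energy in the gas phase, the change from B3LYP-D3(BJ)/def2-SVP to M06-2X/6-311+G(d,p)//B3LYP-D3(BJ)/def2-SVP raises the barrier, counted from the reactant at its lowest located minimum, by 4.8 kcal/mol.

B: The same functional with the other basis set?

A: In electronic energy in the gas phase, the change from B3LYP-D3(BJ)/def2-SVP to M06-2X/6-31G(d)//B3LYP-D3(BJ)/def2-SVP raises the barrier, counted from the reactant at its lowest located minimum, by 5.2 kcal/mol.

B: And the next one?

A: In electronic energy in the gas phase, the change from B3LYP-D3(BJ)/def2-SVP to ωB97X-D/6-311+G(d,p)//B3LYP-D3(BJ)/def2-SVP raises the barrier, counted from the reactant at its lowest located minimum, by 4.9 kcal/mol.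

B: Now the surroundings. There are two solvents, with two continuum models each. What happens in the first solvent?

A: The barrier, counted from the reactant at its lowest located minimum, falls by 1.7 kcal/mol on the way from the gas phase into a conductor-like polarizable continuum model of acetonitrile, at B3LYP-D3(BJ)/def2-SVP, in electronic energy. With the second model, the barrier, counted from the reactant at its lowest located minimum, falls by 1.8 kcal/mol on the way from the gas phase into the SMD (solvation model based on density) continuum model of acetonitrile, at B3LYP-D3(BJ)/def2-SVP, in electronic energy.

B: And in the other solvent?

A: The barrier, counted from the reactant at its lowest located minimum, moves by 0.9 kcal/mol on the way from the gas phase into a conductor-like polarizable continuum model of toluene, at B3LYP-D3(BJ)/def2-SVP, in electronic energy: the two values count as about the same. With the second model, the barrier, counted from the reactant at its lowest located minimum, moves by 1.0 kcal/mol on the way from the gas phase into the SMD (solvation model based on density) continuum model of toluene, at B3LYP-D3(BJ)/def2-SVP, in electronic energy: the two values count as about the same.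

B: That leaves the far end of the path. Where does the step lead?

A: The step has a -5.2 kcal/mol reaction energy between the minima at the two ends of the path, in electronic energy at B3LYP-D3(BJ)/def2-SVP in the gas phase. The ring opening shows a 0.4 kcal/mol reaction energy between the minima at the two ends of the path, in electronic energy at ωB97M-V/def2-TZVP//B3LYP-D3(BJ)/def2-SVP in the gas phase.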